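`C[Si](C)(C)C[SiH2:6][CH2:4]/[CH:5]=[CH:3]/C`

I start on the left side. Si6 carries two hydrogens and a trimethylsilylmethyl group, and it is bonded to C4, a methylene end. C4 is bonded to C5, and C5 is double-bonded to C3, which bears a methyl group. Here is the change as drawn: `C[Si](C)(C)C[SiH2:6][CH2:4]/[CH:5]=[CH:3]/C>>C[Si](C)(C)C[SiH2:6][C@H:3](C)[CH:5]=[CH2:4]`. On the right, Si6 is bonded to C3, and that carbon keeps its methyl group. Now I read off the bonds. Si6-C3 forms. Si6-C4 breaks. C5-C3 drops to a single bond, and C4-C5 rises to a double bond.

As drawn, from left to right, this step is a 1,3-silyl shift of an allylsilane.

What is open? How high is the climb to this one saddle point? Which number do I quote when the kind of energy changes, or the level, or the medium? And where does the step end up?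

I fix my convention now. What follows is electronic energy at ωB97M-V/def2-TZVP on geometries from B3LYP-D3(BJ)/def2-SVP in the gas phase wherever nothing else is named, with each barrier counted from the reactant at its lowest located minimum.

I begin with the bare electronic number, and the calculation gives a barrier of 47.9 kcal/mol in electronic energy above the reactant at its lowest located minimum at ωB97M-V/def2-TZVP//B3LYP-D3(BJ)/def2-SVP in the gas phase. Now zero-point energy comes in, and I write down a barrier of 46.8 kcal/mol in electronic energy with zero-point energy above the reactant at its lowest located minimum at ωB97M-V/def2-TZVP//B3LYP-D3(BJ)/def2-SVP in the gas phase. Enthalpy is next, with a barrier of 46.4 kcal/mol in enthalpy above the reactant at its lowest located minimum at ωB97M-V/def2-TZVP//B3LYP-D3(BJ)/def2-SVP in the gas phase. I move on to free energy and note a barrier of 47.7 kcal/mol in free energy (harmonic, 1 atm) above the reactant at its lowest located minimum at ωB97M-V/def2-TZVP//B3LYP-D3(BJ)/def2-SVP in the gas phase. With the low modes treated separately, I have a barrier of 47.4 kcal/mol in free energy (low modes after Grimme, 1 atm) above the reactant at its lowest located minimum at ωB97M-V/def2-TZVP//B3LYP-D3(BJ)/def2-SVP in the gas phase.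

One term needs a definition. The standard state of a free energy for a dissolved species is the reference concentration at which every species is taken to stand. I change that reference for the harmonic treatment and get a barrier of 47.7 kcal/mol in free energy (harmonic, 1 M) above the reactant at its lowest located minimum at ωB97M-V/def2-TZVP//B3LYP-D3(BJ)/def2-SVP in the gas phase. The low-mode treatment then stands at a barrier of 47.4 kcal/mol in free energy (low modes after Grimme, 1 M) above the reactant at its lowest located minimum at ωB97M-V/def2-TZVP//B3LYP-D3(BJ)/def2-SVP in the gas phase.

Now I keep the geometries and change the level. The barrier in electronic energy above the reactant at its lowest located minimum in the gas phase, always with the saddle point and the minima on both sides as optimised at B3LYP-D3(BJ)/def2-SVP, comes to 50.6 kcal/mol at B3LYP-D3(BJ)/def2-SVP, 48.1 kcal/mol at M06-2X/6-311+G(d,p), 48.0 kcal/mol at M06-2X/6-31G(d), 49.4 kcal/mol at ωB97X-D/def2-TZVP and 47.9 kcal/mol at ωB97M-V/def2-TZVP. I take the shifts one at a time. Set against B3LYP-D3(BJ)/def2-SVP, M06-2X/6-311+G(d,p)//B3LYP-D3(BJ)/def2-SVP lowers the barrier, counted from the reactant at its lowest located minimum, by 2.5 kcal/mol, both in electronic energy in the gas phase. Set against B3LYP-D3(BJ)/def2-SVP, M06-2X/6-31G(d)//B3LYP-D3(BJ)/def2-SVP lowers the barrier, counted from the reactant at its lowest located minimum, by 2.6 kcal/mol, both in electronic energy in the gas phase. Set against B3LYP-D3(BJ)/def2-SVP, ωB97X-D/def2-TZVP//B3LYP-D3(BJ)/def2-SVP lowers the barrier, counted from the reactant at its lowest located minimum, by 1.2 kcal/mol, both in electronic energy in the gas phase.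

The medium comes last. I take one solvent with its two continuum models. Going from the gas phase to a conductor-like polarizable continuum model of acetonitrile at B3LYP-D3(BJ)/def2-SVP, in electronic energy, moves the barrier, counted from the reactant at its lowest located minimum, by 0.3 kcal/mol, which counts as about the same. Going from the gas phase to the SMD (solvation model based on density) continuum model of acetonitrile at B3LYP-D3(BJ)/def2-SVP, in electronic energy, moves the barrier, counted from the reactant at its lowest located minimum, by 0.1 kcal/mol, which counts as about the same. Then I take the other solvent. Going from the gas phase to a conductor-like polarizable continuum model of toluene at B3LYP-D3(BJ)/def2-SVP, in electronic energy, moves the barrier, counted from the reactant at its lowest located minimum, by 0.1 kcal/mol, which counts as about the same. Going from the gas phase to the SMD (solvation model based on density) continuum model of toluene at B3LYP-D3(BJ)/def2-SVP, in electronic energy, moves the barrier, counted from the reactant at its lowest located minimum, by 0.2 kcal/mol, which counts as about the same.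

I turn to where the step leads. The path shows a reaction energy in electronic energy between the minima at the two ends of the path at B3LYP-D3(BJ)/def2-SVP in the gas phase that comes to 3.5 kcal/mol. The step shows a reaction energy in electronic energy between the minima at the two ends of the path at ωB97M-V/def2-TZVP//B3LYP-D3(BJ)/def2-SVP in the gas phase that comes to 2.9 kcal/mol.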